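Question: for the reaction `Cc1[c:4](c(C(=O)OCC)sc1C)[O-:8].c1cc(F)ccc1[CH2:1][Br:5]>>c1(ccc(cc1)[CH2:1][O:8][c:4]1c(C(=O)OCC)sc(c1C)C)F.[Br-:5]`, how high is the barrier and how long are the two bonds that change at the transition state?

On seeing the structures the forecaster thought that O8 would attack C1 from the back side and that bromide would leave. The forecaster reasoned that the charge on O8 would spread into the thiophene ring and the ester group. It reasoned that this would make the oxygen a weaker nucleophile than a plain phenoxide, and that the barrier should be higher on that account. The same oxide was expected to give a transition state somewhat later in carbon-oxygen bond formation. The forecaster argued that the benzylic carbon would help, since the ring should stabilise the transition state through overlap with the forming and breaking bonds. The forecaster judged that the para fluorine would have little net effect. Bromide was thought to be a good leaving group. The forecaster expected a roughly synchronous geometry, with C1-Br5 stretched beyond its normal length. The forecaster concluded that the barrier would come from weighing the stabilised oxide against the activated benzylic centre and its good leaving group.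

What happens here is an SN2 attack on an alkyl halide by an aryloxide.

In the drawn reactants O8 bears the negative charge and is bonded to the ring carbon C4, while C1 is the methylene carbon that carries Br5. In the drawn products O8 is bonded to C1 and bromide stands alone. O8-C1 forms and C1-Br5 breaks.

A neural network potential named OrbMol v2 provided the energies and geometries. Barriers start from the complex of the two partners, as gas-phase electronic energy, unless noted.

The height of the step is the opening answer: the computation gives a 13.9 kcal/mol barrier. The blind guess of 13.0 kcal/mol for the barrier lay 0.9 kcal/mol too low. A single initial conformer underlies the barrier.

Charges and Wiberg bond orders were computed with GFN2-xTB. For the two bonds at the methylene carbon, the computed structure has a bond order of 0.29 for O8-C1 at the transition state and a bond order of 0.45 for C1-Br5. The link between the ring and the oxygen shows a bond order of 1.35 for C4-O8.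

Now the lengths. For the bond that breaks, the optimised geometries have C1-Br5 of length 1.99 Å at the start of the path and a C1-Br5 distance of 2.51 Å at the saddle. The forecast of 2.38 Å for C1-Br5 ended up 0.13 Å too short. For the bond that forms, the geometries show O8-C1 at 1.45 Å at the product end of the path and an O8-C1 distance of 2.05 Å at the saddle point. The guess of 2.02 Å for O8-C1 turned out 0.03 Å too short. The potential approximates ωB97M-V/def2-TZVPD.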